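The amino aldehyde `CNCC=O` and methyl cyanate `COC#N` combine to a single product, `COC(O)CN(C)C#N`, in the step `C[NH:3]C[CH:2]=[O:7].C[O:5][C:1]#N>>C[O:5][CH:2](C[N:3](C)[C:1]#N)[OH:7]`. How high is the barrier of this step, and what is its reaction energy? The energies are electronic energies at B3LYP-D3/TZVP in the gas phase, each side as the set optimised it, each molecule on its own: the energies and the saddle point come from the RGD1 data set, which assigned the saddle point to this reaction with a trained classifier and reports no path followed from it at a DFT level. Ours are the bond orders (Wiberg, IAO basis) and the IAO charges, at B3LYP-D3(BJ)/def2-SVP on the set's geometries.

The solution begins with the drawn structures. In the reactants N3 carries H3, O5 is bonded to the cyano carbon C1, and C2 is doubly bonded to O7. In the product N3 carries the cyano group, O5 sits on C2, and O7 carries the former H3. Three bonds form, N3-C1, C2-O5 and O7-H3, and two break, O5-C1 and N3-H3, while C2-O7 drops to a single bond. The reacting atoms form a ring of six atoms at the transition state.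

The forecaster reasoned that exchanging a methoxy group at the cyano carbon would be costly and that a bent hydrogen transfer would add to the cost. It reasoned that the gain on going from cyanate to cyanamide should keep the barrier from being extreme. The forecaster thought that O7 would accept H3 only once O5 had added to C2, so H3 should remain mostly on N3. The methoxy oxygen was expected to stand partly bonded to C2 at the saddle point.

For the height of the step the calculation gives a barrier above the separate reactants that comes to 37.7 kcal/mol. The blind forecast of 38.0 kcal/mol for the barrier was 0.3 kcal/mol too high, which counts as a hit. Between reactants and product lies a reaction energy of -20.0 kcal/mol. The back reaction faces a 57.6 kcal/mol reverse barrier above the product.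

The next question is how far each bond has changed at the saddle point. On the cyano carbon, N3-C1 has made 78% of its change in bond order at the transition state, and O5-C1 has made 74% of its change in bond order. For the new bond at the aldehyde carbon, C2-O5 has made 49% of its change in bond order. As to its length, the forecast of 1.95 Å for C2-O5 was 0.16 Å too long. The hydrogen transfer remains: N3-H3 has made 19% of its change in bond order, and O7-H3 has made 14% of its change in bond order. On the bond from nitrogen to hydrogen: the forecast of 1.10 Å for N3-H3 was 0.04 Å too long, which counts as a hit.

In short: a barrier of 37.7 kcal/mol above the separate reactants at B3LYP-D3/TZVP; a reaction energy of -20.0 kcal/mol at B3LYP-D3/TZVP.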